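`O=[c:1]1[o:9][n:8][c:3](-[c:2]2ccc(C3OCCO3)nc2)[o:6]1>>O=[C:1]=[O:9].c1c[c:2]([N:8]=[C:3]=[O:6])cnc1C1OCCO1`

`O=[c:1]1[o:9][n:8][c:3](-[c:2]2ccc(-c3ccccc3)nc2)[o:6]1>>O=[C:1]=[O:9].c1ccc(-c2cc[c:2]([N:8]=[C:3]=[O:6])cn2)cc1`

The two reactions shown share their class: either one, taken from left to right as drawn, is a loss of carbon dioxide from a dioxazolone to an isocyanate (the Lossen type).

The dioxazolone ring and the pyridine ring that carries it are common to the 1,3-dioxolan-2-yl member and the phenyl member. The left-hand side of each reaction holds one molecule, whose five-membered dioxazolone ring runs C1, O9, N8, C3, O6 and back to C1. C1 carries the exocyclic carbonyl oxygen, and C3 carries the pyridine carbon C2. The right-hand side of each reaction holds two molecules: carbon dioxide, built from C1, O9 and the exocyclic oxygen, and an isocyanate, in which C2 carries the chain N8, C3, O6. The same bonds change in both members. C2-N8 forms as the one new bond. C2-C3, N8-O9 and C1-O6 are lost. C3-O6 rises to a double bond, and O9-C1 rises to a double bond. The one changed group is the substituent on the pyridine ring: a 1,3-dioxolan-2-yl group in the 1,3-dioxolan-2-yl member, a phenyl group in the phenyl member. On both sides of each reaction it stands on the ring carbon next to the ring nitrogen, three bonds from C2 along either path round the ring. Relative to the atoms whose bonds change, the group thus stands further off.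

The reaction energies compared are electronic ones, from the single level B3LYP-D3(BJ)/def2-SVP; the four numbers rest on the structures optimised in the gas phase; for both members the reaction energy is taken between the separate, relaxed molecules of the two sides, right-hand side less left-hand side; a difference of 1.0 kcal/mol or less is too close to call; above that, the lower reaction energy is the more negative or less positive one.

For the reaction energy in the gas phase the calculation returns -41.9 kcal/mol for the 1,3-dioxolan-2-yl member and -41.3 kcal/mol for the phenyl member: too close to call, the difference being 0.6 kcal/mol.

The 1,3-dioxolan-2-yl member has a reaction energy of -41.8 kcal/mol in a conductor-like polarizable continuum model of acetonitrile, the phenyl member one of -40.6 kcal/mol; the two differ by 1.2 kcal/mol, with the 1,3-dioxolan-2-yl member the lower.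

The difference, the phenyl member's reaction energy less the 1,3-dioxolan-2-yl member's, is what a formal exchange would cost or give: the phenyl member's reaction forwards together with the 1,3-dioxolan-2-yl member's backwards.

Between the gas phase and the conductor-like model of acetonitrile the shifts in reaction energy are +0.1 kcal/mol for the 1,3-dioxolan-2-yl member, +0.7 kcal/mol for the phenyl member; with its sign, the difference is +0.6 kcal/mol before and +1.2 kcal/mol after the change, 0.6 kcal/mol apart.

In this class, where 269 pairs of 190 reactions are counted, a pair's difference changes by a median of 0.2 kcal/mol, against 1.1 kcal/mol for a reaction energy alone, both as sizes; in eight pairs out of ten the change is 0.5 kcal/mol or less; ranking is possible in the gas phase for 104 pairs: in the conductor-like model of acetonitrile the ranking comes out the same in 96, opposite in none, too close to call in 8; this pair is one of the pairs counted for the class.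

Given a further pair from this class, estimate the difference in the conductor-like model of acetonitrile by the one in the gas phase; eight times out of ten the two lie within 0.5 kcal/mol; the ranking is kept in 96 of 104 ranked pairs; for a single reaction energy the median shift is 1.1 kcal/mol: at least twice a difference's 0.2 kcal/mol; what is measured is the change of medium, not the error of the continuum model.

In this pair the difference changes by 0.6 kcal/mol, outside the rule's 0.5 kcal/mol; in the gas phase no lower member can be named, while in the conductor-like model of acetonitrile the 1,3-dioxolan-2-yl member lies lower.

How often such an estimate holds was counted on some computed cases of the class; for further cases it may hold less often.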